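Let us put the step on the board and read it slowly: `C[N+:4](=[CH2:7])[CH-:10]/[CH:3]=[C:8](/CC#N)[CH3:2]>>C[N:4]([CH3:7])/[CH:10]=[CH:3]\[C:8](CC#N)=[CH2:2]`.

We start at the left end of the chain. C2 is a methyl carbon, and it sits on C8, which also carries a methylene group bearing the cyano group. C8 is double-bonded to C3, and C3 is joined to C10, the carbon with the formal negative charge. C10 stands on N4, the nitrogen with the formal positive charge. N4 also has a methyl group and a double bond to the methylene carbon C7. Walking from C2 to C7 takes us through C8, C3, C10 and N4, six atoms in all. H2 starts on C2 and ends on C7: H2-C7 forms and H2-C2 breaks. Around them the drawing reshuffles. C2-C8 rises to a double bond, and so does C3-C10. C8-C3 drops to a single bond, and so does N4-C7. The formal charges on N4 and C10 are gone on the right-hand side.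

As drawn, from left to right, this step is a [1,6] shift of hydrogen from a methyl group, cis to the dipole on the far carbon of the vinyl group, to the methylene end of a vinyl azomethine ylide, giving an N-methyl-1-aminodiene.

Three questions go on the board. How high is the saddle point on this path? From which minimum do we count it? And what becomes of the number when we keep the structures and change the method?

Here the level is ωB97M-V/def2-TZVP//B3LYP-D3(BJ)/def2-SVP in the gas phase, energies are told in electronic energy and a barrier is measured from the reactant at its lowest located minimum, save where something else is named. The calculation finds that the step faces a barrier of 8.1 kcal/mol above the reactant at its lowest located minimum, in electronic energy at ωB97M-V/def2-TZVP//B3LYP-D3(BJ)/def2-SVP in the gas phase.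

The path also has a minimum at its reactant end, and that minimum is a starting point of its own. The same saddle point then carries a barrier of 6.6 kcal/mol above the minimum at the reactant end of the path, in electronic energy at ωB97M-V/def2-TZVP//B3LYP-D3(BJ)/def2-SVP in the gas phase.

Now we go back to the first way of counting and hold the structures still. Level after level on the same structures (the saddle point and the minima on both sides, from B3LYP-D3(BJ)/def2-SVP), the barrier in electronic energy above the reactant at its lowest located minimum in the gas phase reads 6.8 kcal/mol at B3LYP-D3(BJ)/def2-SVP, 8.8 kcal/mol at B3LYP-D3(BJ)/def2-TZVP, 6.4 kcal/mol at ωB97X-D/6-311+G(d,p), 5.4 kcal/mol at ωB97X-D/def2-SVP and 8.1 kcal/mol at ωB97M-V/def2-TZVP.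

Next we write the shifts beside those entries, one at a time. With B3LYP-D3(BJ)/def2-SVP as the reference, B3LYP-D3(BJ)/def2-TZVP//B3LYP-D3(BJ)/def2-SVP gives a barrier, counted from the reactant at its lowest located minimum, that is 2.0 kcal/mol higher, in electronic energy in the gas phase. The second entry on our list of shifts is this one: with B3LYP-D3(BJ)/def2-SVP as the reference, ωB97X-D/def2-SVP//B3LYP-D3(BJ)/def2-SVP gives a barrier, counted from the reactant at its lowest located minimum, that is 1.4 kcal/mol lower, in electronic energy in the gas phase. Then comes the third, and with B3LYP-D3(BJ)/def2-SVP as the reference, ωB97X-D/6-311+G(d,p)//B3LYP-D3(BJ)/def2-SVP moves the barrier, counted from the reactant at its lowest located minimum, by no more than 0.4 kcal/mol, in electronic energy in the gas phase: the two values count as about the same.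

Where does the step lead? N4 now carries two methyl groups, C7 among them, and C2 is a terminal methylene on C8.

The step has a reaction energy of -22.0 kcal/mol between the minima at the two ends of the path, in electronic energy at B3LYP-D3(BJ)/def2-SVP in the gas phase.

The step shows a reaction energy of -25.5 kcal/mol between the minima at the two ends of the path, in electronic energy at ωB97M-V/def2-TZVP//B3LYP-D3(BJ)/def2-SVP in the gas phase.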